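The forecaster could see the two drawn reactants, the drawn product, the list of bonds that change, and the method and medium that would be used. It could see no energy, no distance and no bond order from the calculation.

The structures are quickly read. The reactant `C[CH:3]1C/[C:1]1=N\O` is a three-membered carbon ring: C1 carries the oxime group, C3 carries a methyl group, and a methylene carbon closes the ring. The partner `O=[C:4]=[NH:5]` has a central carbon C4 between an oxygen and the nitrogen N5, which bears a hydrogen. In the product `C[CH:3]1C/[C:1](=N\O)[NH:5][C:4]1=O` the ring has five atoms. To get there C3-C1 breaks, C3-C4 forms and N5-C1 forms. The reacting atoms C1, C3, C4 and N5 make a ring of four at the saddle point.

The forecaster reasoned that the oxime nitrogen could support positive character at C1 as the ring bond stretches. It thought that C3 would then take on carbanion character and attack C4. It expected the release of ring tension to help C3-C1 stretch. It also argued that breaking a carbon-carbon single bond while the two new bonds are only beginning should be costly, and that the absence of a solvent to support charge separation should add to the cost. The forecaster concluded that the barrier should be a demanding one. For the geometry it expected C3-C1 to be clearly broken but not yet at a non-bonded distance, and it expected C3-C4 to be longer than that. The forecaster judged that a bond partly broken beside new bonds partly made should place the transition state centrally between the two sides.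

Now the geometry from the calculation. The saddle point shows 1.92 Å for C3-C4 and 2.16 Å for N5-C1 and 1.85 Å for C3-C1 at the transition state. For what follows, the charges are IAO charges and the bond orders are of Wiberg's kind, in the IAO basis, at B3LYP-D3(BJ)/def2-SVP on the data set's geometries. The bond orders of the two carbon-carbon bonds come out as a C3-C1 bond order of 0.42 at the transition state and a C3-C4 bond order of 0.43. On the two new bonds: the bond order of C3-C4 at the transition state, 0.43, is larger than that of N5-C1, 0.22. On how far the ring has changed overall: on average the three forming and breaking bonds stand at 41% of their change in bond order at the transition state. The charges at the four reacting atoms are 0.29 e on C1, -0.12 e on C3 and 0.45 e on C4, with -0.55 e on N5.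

The next question is how high the saddle point stands. A word on the convention: barriers are counted from the separate reactants, each as the data set optimised it on its own; unless something else is named they are given in electronic energy, in the gas phase, at B3LYP-D3/TZVP. Bond orders and charges are ours, at B3LYP-D3(BJ)/def2-SVP on the geometries of the RGD1 data set; the energies are that set's own, at B3LYP-D3/TZVP; the set assigned the saddle point to this reaction with a trained classifier, and it reports no path followed from it at a DFT level. The calculation gives a barrier in electronic energy at B3LYP-D3/TZVP in the gas phase (above the separate reactants, each as the data set optimised it on its own) that comes to 62.4 kcal/mol. For the two sides it gives a reaction energy in electronic energy at B3LYP-D3/TZVP in the gas phase (between the molecules of the two sides, each as the data set optimised it on its own) that comes to -53.8 kcal/mol. The way back has a 116.3 kcal/mol reverse barrier in electronic energy at B3LYP-D3/TZVP in the gas phase (above the product as the data set optimised it on its own).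

That leaves the verdicts, item by item. On the barrier: the blind forecast of 36.0 kcal/mol for the barrier in electronic energy at B3LYP-D3/TZVP in the gas phase (above the separate reactants, each as the data set optimised it on its own) was 26.4 kcal/mol too low. On the breaking ring bond: the blind forecast of 2.10 Å for C3-C1 at the transition state was 0.25 Å too long. On the new carbon-carbon bond: the forecast of 2.25 Å for C3-C4 was 0.33 Å too long. On the position of the saddle point: the blind forecast that the transition state would be central holds: the transition state is central.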